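`N[C:3](=[CH2:9])/[CH:2]=[CH:5]/N`

Both members are open-chain dienes that close to a cyclobutene, and both are drawn with an amino group on C5, one of the two carbons that become joined. The amino member is `[CH2:9]=[C:3](N)/[CH:2]=[CH:5]/N` and closes to `N[C:3]1=[CH:2][CH:5](N)[CH2:9]1`; the hydroxy member is `[CH2:9]=[C:3](O)/[CH:2]=[CH:5]/N` and closes to `N[CH:5]1[CH:2]=[C:3](O)[CH2:9]1`. The one group that varies sits on C3. That carbon is the neighbour of C9, the methylene end of the chain, and of C2. In the drawn structures C5-C9 forms, C3-C9 drops to a single bond, C3-C2 rises to a double bond, and C2-C5 drops to a single bond. The four reacting atoms form a ring of four at the transition state.

From the structures alone, the forecaster reasoned that the group on C3 would stabilize the open diene by conjugation with both double bonds, a mistaken premise, since the group's lone pair donates into C3-C9 but not into C2-C5. It reasoned that the amino group should do this to the greater degree. On the way to the transition state, the forecaster argued, the termini would twist out of conjugation and the group on C3 would keep only the emerging double bond. The amino member was therefore expected to give up more conjugation, and the hydroxy member was expected to have the lower barrier by a small gap.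

For the energies, what follows is electronic energy at ωB97M-V/def2-TZVP on geometries from B3LYP-D3(BJ)/def2-SVP in the gas phase wherever nothing else is named, with each barrier counted from the minimum at the reactant end of the path. The calculation gives the effect of the change directly: the barrier in electronic energy above the minimum at the reactant end of the path at ωB97M-V/def2-TZVP//B3LYP-D3(BJ)/def2-SVP in the gas phase of the hydroxy member lies 1.9 kcal/mol above that of the amino member. On the order of the two barriers, the blind forecast that the hydroxy member would have the lower barrier does not hold: the barrier in electronic energy above the minimum at the reactant end of the path at ωB97M-V/def2-TZVP//B3LYP-D3(BJ)/def2-SVP in the gas phase for the amino member, 33.4 kcal/mol, is lower than that for the hydroxy member, 35.3 kcal/mol. On the size of the gap, the blind forecast of 1.5 kcal/mol for the gap by which the hydroxy member would lie below the other, both barriers taken in electronic energy above the minimum at the reactant end of the path at ωB97M-V/def2-TZVP//B3LYP-D3(BJ)/def2-SVP in the gas phase, came out 3.4 kcal/mol too large.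

The geometry's own level can be set beside this. There the calculation gives a barrier of 32.8 kcal/mol in electronic energy above the minimum at the reactant end of the path at B3LYP-D3(BJ)/def2-SVP in the gas phase for the amino member. For the other diene it gives a barrier of 35.1 kcal/mol in electronic energy above the minimum at the reactant end of the path at B3LYP-D3(BJ)/def2-SVP in the gas phase for the hydroxy member.

Next come the two transition states, where by bond order is meant the Wiberg bond order in the IAO basis, by charge the IAO charge, at B3LYP-D3(BJ)/def2-SVP. As to position along the path, the transition state is central in both members. The methylene end stands next to the varied group, and the calculation gives C9 with a charge of -0.41 e at the transition state of the amino member and C9 with a charge of -0.43 e at the transition state of the hydroxy member. At the other terminus, which bears the common amino group, the charge on C5 at the transition state of the amino member, 0.04 e, and that at the transition state of the hydroxy member, 0.04 e, are about the same. As to where the step ends, the reaction energy in electronic energy between the minima at the two ends of the path at ωB97M-V/def2-TZVP//B3LYP-D3(BJ)/def2-SVP in the gas phase for the amino member, 8.7 kcal/mol, is lower than that for the hydroxy member, 11.7 kcal/mol.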